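Start at the reactant end of the path, and accept only what can be read off the drawing. The reaction as drawn is `c1ccc([CH:7]=[N+:8]=[N-:5])cc1.C[C:3]#[C:4]C(F)F>>C[C:3]1=[C:4](C(F)F)[N:5]=[N:8][C@@H:7]1c1ccccc1`. As drawn, from left to right, this step is a 1,3-dipolar cycloaddition of a diazo compound to an alkyne.

Check the atoms one at a time. In the left-hand molecule C7 carries a phenyl ring and one hydrogen, and a double bond joins it to N8; a second double bond joins N8 to the terminal N5. N8 bears the formal positive charge and N5 the formal negative one. In the other molecule C3 carries a methyl group, C4 carries a difluoromethyl group, and C3 and C4 share a triple bond. At this end the two molecules are drawn apart, with no bond between them.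

Now the right-hand side, read with the same suspicion. The chain C7, N8, N5 and the pair C3, C4 have closed into a ring of five atoms, and the formal charges are gone. Two bonds form: C7-C3 and N5-C4. The carbon with the methyl group is now bound to the carbon with the phenyl ring, and the carbon with the difluoromethyl group is bound to the terminal nitrogen. C3-C4 is drawn as a double bond on this side, C7-N8 as a single bond, and N5-N8 as a double bond. C7 is drawn as a stereocentre.

A sceptic wants the terms fixed: energies are given in electronic energy at B3LYP-D3(BJ)/def2-SVP in the gas phase, unless something else is named, and a barrier is counted from the complex of the two partners. The bond orders are of Wiberg's kind, in the IAO basis.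

Take C7 and C3, and N5 and C4: how far apart do they stand as the stretch of changing bonds opens? 3% into the stretch of the path in which the bonds change, the electronic energy at B3LYP-D3(BJ)/def2-SVP in the gas phase stands at 13.2 kcal/mol above the complex of the two partners; C7-C3 is 2.65 Å long (bond order 0.06), N5-C4 is 2.56 Å long (0.06).

Where does the transition state lie? The transition state comes at 33% of the stretch of the path in which the bonds change.

Look again at C7-C3 and N5-C4: how long are they now, and at what energy? 33% into the stretch of the path in which the bonds change, the electronic energy at B3LYP-D3(BJ)/def2-SVP in the gas phase stands at 20.1 kcal/mol above the complex of the two partners; C7-C3 is 2.27 Å long (bond order 0.29), N5-C4 is 2.26 Å long (0.26).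

The point at 33% of that stretch is not the path's end: its energy stands 62.8 kcal/mol above the minimum at the product end of the path. Computed for the whole step is a reaction energy of -42.7 kcal/mol in electronic energy between the minima at the two ends of the path at B3LYP-D3(BJ)/def2-SVP in the gas phase.

How far have the two forming bonds come at the transition state? The two forming bonds have made 26% of their change in bond order at the transition state, on average: by that measure (under 40% early, over 60% late) it is early; where it lies on the way, in per cent of the stretch, is another measure. Along the path the bonds change in one stage.

One number remains to be demanded: how high is the barrier? The calculation gives a barrier of 20.1 kcal/mol in electronic energy above the complex of the two partners at B3LYP-D3(BJ)/def2-SVP in the gas phase. Beside it stands a barrier of 21.2 kcal/mol in electronic energy above the complex of the two partners at ωB97M-V/def2-TZVP//B3LYP-D3(BJ)/def2-SVP in the gas phase.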